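Note to self, reading the groups off the drawing: `N#CC[N:4]=[N+:5]=[N-:1].COC(OC)[CH:2]=[CH2:9]>>COC(OC)[C@H:2]1[N:4](CC#N)[N:5]=[N:1][CH2:9]1`. As drawn, from left to right, this step is a 1,3-dipolar cycloaddition of an azide to an alkene.

The azide `N#CC[N:4]=[N+:5]=[N-:1]` is a chain of three nitrogens, N4, N5 and N1. N4 is the end that carries the substituent, a cyanomethyl group: a methylene joined to N4 on one side and to the cyano group on the other. N5, in the middle, bears the formal positive charge. N1, the terminal nitrogen, bears the formal negative charge and has no substituent. The alkene `[CH2:9]=[CH:2]C(OC)OC` is a terminal one. C9 is its methylene end, with two hydrogens. C2 bears one hydrogen and a dimethoxymethyl group, whose carbon holds two methoxy groups and one hydrogen.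

Now the pairing as drawn. The substituted nitrogen N4 bonds to the substituted alkene carbon C2, and the bare terminal nitrogen N1 bonds to the methylene end C9. Two bonds form: N4-C2 and N1-C9. C2-C9 drops to a single bond, and N4-N5 drops to a single bond. N5-N1 is drawn as a double bond in both the azide and the product.

The product `COC(OC)[C@@H:2]1[CH2:9][N:1]=[N:5][N:4]1CC#N` has a new five-membered ring made of C2, N4, N5, N1 and C9, and N5 and N1 carry no formal charge. N4 now bears the cyanomethyl group and single bonds to N5 and C2. C2 is a stereocentre holding its hydrogen, the dimethoxymethyl group, N4 and C9. C9 is a ring methylene bonded to N1.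

Barriers from the separated molecules, in electronic energy, in the gas phase, on geometries optimised at B3LYP-D3(BJ)/def2-SVP. Between M06-2X/def2-TZVP and ωB97M-V/def2-TZVP this step's barrier moves by -1.9 kcal/mol: from 15.5 kcal/mol to 13.6 kcal/mol. The 443 steps of its class computed alike show -2.4 kcal/mol in the median for that change, eight of ten between -2.7 kcal/mol and -1.9 kcal/mol: this step lies at the upper edge of that span. What to allow for on a next step of this class computed alike: 0.5 kcal/mol around the barrier at M06-2X/def2-TZVP with the class's median added, as in eight of ten or more of these steps. This step's own sum, 13.1 kcal/mol, misses its barrier at ωB97M-V/def2-TZVP by 0.5 kcal/mol: within the allowance.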